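`C[C:2]#[N+:4][O-:3].C=CCN1C(=O)[CH:5]=[CH:1]C1=O>>C=CCN1C(=O)[C@@H:5]2[C:2](C)=[N:4][O:3][C@@H:1]2C1=O`

`[CH:2]#[N+:4][O-:3].C=CCN1C(=O)[CH:5]=[CH:1]C1=O>>C=CCN1C(=O)[C@@H:5]2[CH:2]=[N:4][O:3][C@@H:1]2C1=O`

The two reactions shown share their class: either one, taken from left to right as drawn, is a 1,3-dipolar cycloaddition of a nitrile oxide to an alkene.

One group is changed between the two reactions: the methyl member has a methyl group on C2, and the hydrogen member has a hydrogen atom on C2. On the left-hand side of each reaction stand two molecules. One is the nitrile oxide, a chain of C2, N4 and O3, with a formal plus charge on N4 and a formal minus charge on O3. The other is a five-membered ring of four carbons and one nitrogen, with two carbonyl groups, a double bond between C5 and C1, and an allyl group on the ring nitrogen. On the right-hand side of each reaction stands one molecule with two rings that share the C5-C1 bond. The new ring has five atoms: C2, N4, O3, C1 and C5. Two bonds form, C2-C5 and O3-C1. C5-C1 drops to a single bond. C2-N4 is a triple bond on the left-hand side and a double bond on the right-hand side, and the formal charges are gone. The changed group sits directly on C2, an atom whose bonds change, on both sides. On the right-hand side it stands on a ring atom, outside the new ring.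

What is compared throughout is the electronic reaction energy in the gas phase; one definition serves both members: right-hand side less left-hand side, taken between the separate, relaxed molecules of the two sides; the four numbers rest on the structures optimised at B3LYP-D3(BJ)/def2-SVP; two reaction energies within 1.0 kcal/mol of each other are too close to call; otherwise the more negative one is named as the lower.

At B3LYP-D3(BJ)/def2-SVP the methyl member shows a reaction energy of -43.0 kcal/mol, the hydrogen member one of -41.9 kcal/mol, so that the methyl member lies 1.1 kcal/mol lower.

Taken at ωB97M-V/def2-TZVP, the reaction energy is -49.3 kcal/mol in the methyl member's case and -48.2 kcal/mol in the hydrogen member's; the two differ by 1.1 kcal/mol, with the methyl member the lower.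

Subtracting the methyl member's reaction energy from the hydrogen member's gives the energy of a formal exchange: the hydrogen member's reaction forwards, the methyl member's backwards.

Putting ωB97M-V/def2-TZVP in place of B3LYP-D3(BJ)/def2-SVP shifts the methyl member's reaction energy by -6.3 kcal/mol and the hydrogen member's by -6.3 kcal/mol: the difference stays at +1.1 kcal/mol, the same to the tenth.

For this class the count runs over 865 pairs, which draw on 961 reactions: one reaction energy shifts by 7.1 kcal/mol and a pair's difference by 0.5 kcal/mol (median sizes); in eight pairs out of ten the difference changes by 1.1 kcal/mol at most; 624 pairs can be ranked at B3LYP-D3(BJ)/def2-SVP, and at ωB97M-V/def2-TZVP the ranking is unchanged in 542, reversed in none and lost, as too close, in 82; that count includes this pair.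

For one more pair from the class, carry the difference at B3LYP-D3(BJ)/def2-SVP over unchanged; eight times out of ten the difference at ωB97M-V/def2-TZVP lies within 1.1 kcal/mol of that; of the 624 ranked pairs the ranking survives in 542; the 0.5 kcal/mol of a difference compares with 7.1 kcal/mol for a reaction energy on its own: at least double; the 1.1 kcal/mol reflects how the differences scatter, not how accurate either level is.

The rule holds exactly here: the difference is the same to the tenth at both settings; the methyl member stays the lower member, at B3LYP-D3(BJ)/def2-SVP and at ωB97M-V/def2-TZVP.

How often such an estimate holds was counted on some computed cases of the class; for further cases it may hold less often.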